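`CCC(=O)[C@@:6]1(CC)[CH2:8][C:3](=O)[O:2]1>>CCC(=O)[C:6](CC)=[O:2].O=[C:3]=[CH2:8]`

`CC[C@@:6]1(c2cc(F)cc(F)c2)[CH2:8][C:3](=O)[O:2]1>>CC[C:6](c1cc(F)cc(F)c1)=[O:2].O=[C:3]=[CH2:8]`

The pair shown is made of two reactions of a single class: from left to right as drawn, a [2+2] cycloreversion of a beta-lactone to a ketene and a carbonyl compound each time.

Both reactions share one core. On the left-hand side stands a single molecule built on a four-membered ring of C6, C8, C3 and O2, closed by the bond from O2 back to C6. C3 carries a carbonyl oxygen outside the ring, C8 is a methylene carbon, and C6 bears an ethyl group and the group that varies. On the right-hand side stand two molecules each time: the ketene, made of C3, C8 and the carbonyl oxygen of C3, and a ketone, whose new carbonyl group is C6 and O2. Two bonds of the ring break: C8-C6 and O2-C3. The C8-C3 bond rises to a double bond, and the C6-O2 bond rises to a double bond.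

The changed group sits on C6, an atom whose bonds change, on both sides. In the propanoyl member, the carbonyl carbon of the propanoyl group is bound directly to C6; on the right-hand side, the ketone has this carbonyl group next to the one at C6. In the 3,5-difluorophenyl member, a carbon of the aromatic ring is bound directly to C6, and the two fluorine atoms stand each two ring bonds from that carbon; on the right-hand side, the ring stands on the carbonyl carbon C6.

Structures are not part of the comparison: reactants and products are those of B3LYP-D3(BJ)/def2-SVP, and so are the harmonic frequencies; which member has the lower, that is the more negative, reaction energy is said only for differences above 1.0 kcal/mol; right-hand side less left-hand side, taken between the separate, relaxed molecules of the two sides: that is either member's reaction energy; the four reaction energies are computed at B3LYP-D3(BJ)/def2-SVP for the gas phase; each free energy is that of ideal gases at 1 atm and 298.15 K; where one molecule becomes two, vibration is traded for the free motion of a further molecule, and the entropy so gained puts the reaction energy in free energy below the electronic one. For the reaction energy in electronic energy the calculation returns 29.8 kcal/mol for the propanoyl member and 26.3 kcal/mol for the 3,5-difluorophenyl member; the 3,5-difluorophenyl member's reaction energy is the lower of the two, by 3.5 kcal/mol. In free energy, 12.3 kcal/mol is computed as the reaction energy of the propanoyl member, 9.1 kcal/mol as that of the 3,5-difluorophenyl member: the 3,5-difluorophenyl member is lower in reaction energy by 3.2 kcal/mol. Run the 3,5-difluorophenyl member's reaction forwards and the propanoyl member's backwards, on paper: the energy of that exchange is the 3,5-difluorophenyl member's reaction energy less the propanoyl member's. From electronic energy to free energy, -17.5 kcal/mol is the shift of the propanoyl member's reaction energy and -17.2 kcal/mol that of the 3,5-difluorophenyl member's; the difference reads -3.5 kcal/mol in electronic energy and -3.2 kcal/mol in free energy and so changes by 0.3 kcal/mol. For this class the count runs over 170 pairs, which draw on 138 reactions: signs aside, the median is 17.6 kcal/mol for a reaction energy's shift and 0.6 kcal/mol for a difference's change, and 1.1 kcal/mol bounds the change in eight pairs out of ten; of 136 pairs with a lower member in electronic energy, that member is still the lower in free energy in 124, the other one in none, and the call is too close in 12; this pair was itself counted. On a further pair from this class, estimate the difference in free energy by the one in electronic energy; eight times out of ten the two lie within 1.1 kcal/mol; of the 136 ranked pairs the ranking survives in 124; one reaction energy alone shifts by 17.6 kcal/mol in the median, at least double the 0.6 kcal/mol of a difference; the accuracy of the harmonic treatment is not what these counts test. For this pair the rule is off by 0.3 kcal/mol, a miss within the 1.1 kcal/mol that covers eight pairs in ten; and the 3,5-difluorophenyl member keeps the lower reaction energy from electronic energy to free energy.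

How often such an estimate holds was counted on some computed cases of the class; for further cases it may hold less often.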